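I begin with the drawing. The molecule is `CC(=O)[C@H](N)[C@@H](C)N`. With labels on the atoms that matter it is `C[C:5](=[O:9])[C@H:4](N)[C@@H:2](C)[NH2:8]`. I take it atom by atom. A methyl group sits on C5. C5 is a ketone carbon, double-bonded to O9. C5 is bonded to C4, and C4 carries an amino group. C4 is bonded to C2. C2 carries a methyl group and the amino nitrogen N8. That puts C5, C4, C2 and N8 in a row, four atoms, each bonded to its neighbour. What does the opening step change? In step 1 C5-N8 forms and C4-C5 and C2-N8 break.

I check that against the row. C5 and N8 are its two outer atoms. A bond between them turns the row into a ring. At the saddle point the reacting atoms form a ring of four atoms. The two breaking bonds are opposite sides of that ring. The new bond is a third side. The fourth side is C4-C2, and it rises to a double bond.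

What does that give? Two molecules. In the products N8 is bonded to C5, beside the methyl group and O9. That is `CC(N)=O`, an amide. C2 and C4 are bonded to each other alone among the labelled atoms, with a methyl group on C2 and an amino group on C4. That is `C/C=C/N`, an alkene with an amino group on it. I count heavy atoms as a check. The reactant has eight. Each product has four. Good.

How far has each bond come at the saddle point? A word on terms: bond orders are Wiberg bond orders in the IAO basis and charges are IAO charges, at B3LYP-D3(BJ)/def2-SVP on the data set's geometries. The optimised saddle point has C5-N8 at 1.58 Å and C4-C5 at 1.97 Å and C2-N8 at 1.96 Å at the saddle point of step 1. The new bond has a C5-N8 bond order of 0.79. The two breaking bonds show a C4-C5 bond order of 0.46 and a C2-N8 bond order of 0.44. The side that becomes the alkene has a C4-C2 bond order of 1.24.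

Now the energy of this step.

A barrier counts from the side before its step, each molecule optimised on its own, and stands, like every energy here, at B3LYP-D3/TZVP in the gas phase; all are electronic energies, without zero-point or thermal corrections. Bond orders and charges are ours, at B3LYP-D3(BJ)/def2-SVP on the RGD1 data set's geometries; the energies, at B3LYP-D3/TZVP, are the set's own; it tied each saddle point to its reaction by a trained classifier and reports no path followed from any of them at a DFT level.

The calculation gives a barrier of 60.6 kcal/mol for step 1. Between the two sides it has a reaction energy of 0.1 kcal/mol for step 1. I commit to that and turn to the next drawing.

An atom keeps its label through the whole chain. Among like atoms of a molecule, which one carries a label on is our convention, no finding.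

Now the second step. I have two molecules, `C/C=C/N` and `CC(N)=O`. With labels they are `C/[CH:2]=[CH:4]/N` and `C[C:5](=[O:9])[NH2:8]`. The alkene has C2 and C4, joined by a double bond. The amide has C5 and O9, joined by a double bond too. What changes? In step 2 C5-C4 and O9-C2 form.

Two new bonds between two double bonds close a ring. At the saddle point the reacting atoms form a ring of four atoms. C4-C2 drops to a single bond. C5-O9 drops to a single bond as well.

The product is `CC1OC(C)(N)C1N`, with labels `C[C:5]1([NH2:8])[O:9][CH:2](C)[CH:4]1N`. It is a four-membered ring with one oxygen in it. I check it by the labels. C5 is bonded to O9, O9 to C2, C2 to C4, and C4 to C5. C5 carries a methyl group and N8. C2 carries a methyl group. C4 carries an amino group. The heavy atoms count to eight, four from each reactant. Good.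

Which of the two new bonds has come further at the saddle point? The optimised geometry shows C5-C4 at 2.06 Å and O9-C2 at 1.94 Å at the saddle point of step 2. In bond orders that is a C5-C4 bond order of 0.39 and an O9-C2 bond order of 0.36. The alkene bond has a C4-C2 bond order of 1.22, and the carbonyl bond has a C5-O9 bond order of 1.14.

For the energy I find a barrier of 64.7 kcal/mol for step 2. In the other direction there is a reverse barrier of 48.1 kcal/mol for step 2. Between its two sides stands a reaction energy of 16.7 kcal/mol for step 2.

From the first structure to the last, by the labels: C5-N8 and O9-C2 are there at the end and were not at the start; C2-N8 was there at the start and is not at the end; C4-C5 breaks and forms again on the way.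

The last side is reached. Now the road as a whole.

We have joined these steps, which the data set holds as separate entries: one entry's product side is the next entry's reactant side, and its energies in the two entries agree within 0.05 kcal/mol. The numbers do not say that a molecule would take this road.

I put everything on one scale. That scale has the products of step 1 lying 0.1 kcal/mol above the starting molecule. It has the saddle point of step 1 lying 60.6 kcal/mol above the starting molecule. On the two measures: the largest barrier is step 2's, 64.7 kcal/mol; the largest rise, 64.8 kcal/mol, runs from the starting molecule to step 2's saddle point; both end at that saddle point: judged by electronic energy, no step of this chain is called the slowest. On the rise: the largest rise of this chain, 64.8 kcal/mol, runs from the starting molecule to the saddle point of step 2. From the middle side, in both directions: the way on from the products of step 1, 64.7 kcal/mol to get over step 2's saddle point, is higher than the way back, 60.5 kcal/mol to get over step 1's. For the second saddle point: the saddle point of step 2 lies 64.8 kcal/mol above the starting molecule: the products of step 1 lie 0.1 kcal/mol above the starting molecule, and step 2's barrier of 64.7 kcal/mol comes on top of that. At the top: the highest point of this chain is the saddle point of step 2, 64.8 kcal/mol above the starting molecule. And at the close: this chain ends 16.8 kcal/mol above the starting molecule.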